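Start with the groups at the reacting atoms in `C[C:1](=[O:8])[CH:7]=[C:4]=[O:10].FC(F)(F)[C:9]#[CH:5]>>C[c:1]1[o:8][cH:5][c:9](C(F)(F)F)[c:4](=[O:10])[cH:7]1`. On the left, the alpha-oxoketene carries a methyl group on its ketone carbon C1, and O8 is the oxygen of that ketone. C1 is joined through the CH carbon C7 to the ketene carbon C4, which holds O10. The alkyne has a terminal hydrogen on C5 and a trifluoromethyl group on C9.

The step drawn here, read from left to right, is a [4+2] cycloaddition of an alpha-oxoketene with an alkyne to a 4H-pyran-4-one.

Two new bonds appear on the product side: O8-C5 joins the ketone oxygen to the hydrogen-bearing alkyne carbon, and C4-C9 joins the ketene carbon to the alkyne carbon with the trifluoromethyl group. No bond is drawn as breaking. Old bonds change their drawn order instead. O8-C1 drops to a single bond, and C7-C4 drops to a single bond. C1-C7 rises to a double bond. The triple bond C5-C9 is a double bond in the product. Both reactants are open chains, and the product, `Cc1cc(=O)c(C(F)(F)F)co1`, is a six-membered ring with one oxygen in it.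

A reaction energy is the difference between the separate, relaxed molecules of the two sides; the comparison is of electronic energies in the gas phase; only the level of the energy changes: the geometries are those of B3LYP-D3(BJ)/def2-SVP.

This step's reaction energy reads -68.6 kcal/mol at B3LYP-D3(BJ)/def2-SVP and -61.8 kcal/mol at ωB97M-V/def2-TZVP, a shift of +6.8 kcal/mol.

Over 277 counted steps of this class, the shift has a median of +6.0 kcal/mol, eight of ten from +4.5 kcal/mol to +7.2 kcal/mol; among those counted, this step lies inside that span.

As to a further step of the class, the reaction energy at ωB97M-V/def2-TZVP is estimated as the one at B3LYP-D3(BJ)/def2-SVP plus 6.0 kcal/mol, with a margin of 1.5 kcal/mol, as far as that span reaches from the median; the margin is on the shift between the two levels alone, not on how accurate either level is.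

This step by the rule: -68.6 kcal/mol plus 6.0 kcal/mol comes to -62.6 kcal/mol, where ωB97M-V/def2-TZVP gives -61.8 kcal/mol, a gap of 0.8 kcal/mol, inside the margin.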